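How far along its path does the saddle point of this step lie, and where does that place it among the steps of its class?

At the reactant end of the path, before any bond has started to change, the two partners still carry the bonds drawn on the left of this labelled reaction: `C/[N+:5]([O-:7])=[CH:9]/c1cccc(Cl)c1.C[C:1]#[CH:3]>>C[N:5]1[O:7][C:1](C)=[CH:3][C@H:9]1c1cccc(Cl)c1`. The step drawn here, read from left to right, is a 1,3-dipolar cycloaddition of a nitrone to an alkyne.

The nitrone, `C/[N+:5]([O-:7])=[CH:9]/c1cccc(Cl)c1`, brings a chain of three reacting atoms: C9, N5 and O7. C9 is joined to N5 by a double bond, and O7 is joined to N5 by a single bond. N5 carries a formal positive charge and O7 a formal negative one. Beyond this chain, N5 bears a methyl group, and C9 bears one hydrogen and a phenyl ring with a chlorine at its meta position. The alkyne, `C[C:1]#[CH:3]`, brings two reacting atoms, C1 and C3, joined by a triple bond. C1 bears a methyl group, and C3 is the terminal carbon, with one hydrogen.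

Two bonds form in this step. C9-C3 joins the carbon that bears the aryl ring to the hydrogen-bearing end of the alkyne. O7-C1 joins the oxygen to the methyl-bearing end of the alkyne. C9-N5 drops to a single bond. C3-C1, a triple bond in the alkyne, is a double bond in the product, `C[N:5]1[O:7][C:1](C)=[CH:3][C@H:9]1c1cccc(Cl)c1`. No bond breaks as drawn, and every atom of both partners ends up in this one product.

The ring of the product has five members, in the order N5, O7, C1, C3, C9. The product is drawn with no formal charges. N5 and C1 each bear a methyl group, C3 bears its hydrogen, and C9 bears its hydrogen and the aryl ring and is drawn as a stereocentre. The aryl ring and both methyl groups are the same on both sides as drawn.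

At the saddle point the reacting atoms C1, C3, C9, N5 and O7 form a ring of five atoms. The question now is how far C9-C3 and O7-C1 have come at that point on the path.

At B3LYP-D3(BJ)/def2-SVP in the gas phase: electronic energies, counted from the complex of the two partners; a bond's progress is the share made of its change in Wiberg bond order between the path's two ends. This step's barrier is 19.6 kcal/mol and its reaction energy -36.4 kcal/mol. The saddle point has C9-C3 at 2.17 Å (bond order 0.35) and O7-C1 at 2.11 Å (bond order 0.31). 32%: so far, on the mean, the two forming bonds have come at the saddle point; over 223 steps of the class, computed alike, the median is 31%, and the middle eight tenths run from 28% to 33%: this step lies at the upper edge of that span, within a point of its end. Of these steps the half with a reaction energy of -43.3 kcal/mol or under has its saddle points at a median of 29%, the other half at 32%: in this class the bonds have come less far at the saddle points of the more downhill steps; this step is of the less downhill half. Its class beside two others computed alike, in the order of their median reaction energies; each gives that median and the median of how far the bonds have come at the saddle points: this step's class, 223 steps: -43.3 kcal/mol, 31%; a transfer of two hydrogens from an amine borane to an imine, 36 steps: -19.1 kcal/mol, 38%; a [1,7]-sigmatropic hydrogen shift, 67 steps: -3.7 kcal/mol, 49%. A next step of this step's class has 3 points to allow for around the class's median: eight of ten or more of its steps keep within that; less far the more downhill that next step is.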